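In `COC(OC)[C-:9]([C:4](C)=[CH2:7])[N+:2](C)=[CH2:8]>>COC(OC)[C:9]1=[C:4](C)[CH2:7][CH2:8][N:2]1C` the bond to be made is C8-C7, and none has to be broken outright. Around it the drawn bonds shift: N2-C8 drops to a single bond, C4-C7 drops to a single bond, and C9-C4 rises to a double bond. As drawn, from left to right, this step is a 1,5-electrocyclisation of a C-vinyl azomethine ylide. The reactant carries a negative formal charge on C9 and a positive one on N2, and the product carries none. The dimethoxymethyl group sits on C9, a methyl group on C4 and another on N2, while C7 and C8 are both methylene ends. The product is a five-membered ring with one nitrogen.

For what comes next, by bond order is meant the Wiberg bond order in the IAO basis, by charge the IAO charge, at B3LYP-D3(BJ)/def2-SVP. How far apart are the two methylene ends at the saddle point, and how far has the new bond come there? The optimised structure has a C8-C7 distance of 2.44 Å at the transition state, set against a C8-C7 distance of 1.54 Å at the product end of the path. In the same calculation the saddle point shows C8-C7 with a bond order of 0.42 at the transition state. C8-C7 has made 31% of its change in bond order. Alongside it the structure has C9-C4 with a bond order of 1.43, N2-C8 with a bond order of 1.32 and C4-C7 with a bond order of 1.45.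

Does either methylene end change its charge on the way there? The calculation sets C8 with a charge of -0.29 e at the reactant end of the path beside C8 with a charge of -0.25 e at the transition state. For the other end it has C7 with a charge of -0.38 e at the reactant end of the path and C7 with a charge of -0.36 e at the transition state.

Where does the saddle point lie between reactant and product, and in how many stages do the bonds change? The transition state is early, and along the path the bonds change in one stage.

How high is the climb, and where does the step end? The setting, unless another is named: free energy (harmonic, 1 atm), ωB97M-V/def2-TZVP//B3LYP-D3(BJ)/def2-SVP, the gas phase, with a barrier measured from the reactant at its lowest located minimum. The climb comes out as a 7.9 kcal/mol barrier above the reactant at its lowest located minimum, in free energy (harmonic, 1 atm) at ωB97M-V/def2-TZVP//B3LYP-D3(BJ)/def2-SVP in the gas phase. The step ends with a reaction energy of -46.7 kcal/mol between the reactant and the product, each at its lowest located minimum, in free energy (harmonic, 1 atm) at ωB97M-V/def2-TZVP//B3LYP-D3(BJ)/def2-SVP in the gas phase.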